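Notes on this step, for later use. Start with the groups. In `CC(C)/[CH:9]=[S+:2]/[O-:1]` the carbon C9 carries an isopropyl group and one hydrogen and is double-bonded to S2; S2 bears the formal positive charge, and O1, bonded to S2, bears the formal negative one. The isopropyl group and O1 stand on opposite sides of the C9-S2 double bond as drawn. In `CS(=O)(=O)/[CH:8]=[CH:5]/C` the double bond joins C8 and C5. C8 carries the methylsulfonyl group and one hydrogen, C5 a methyl group and one hydrogen, and those two groups stand on opposite sides of the double bond as drawn.

The whole step: `CC(C)/[CH:9]=[S+:2]/[O-:1].CS(=O)(=O)/[CH:8]=[CH:5]/C>>CC(C)[C@@H:9]1[S:2][O:1][C@H:8](S(C)(=O)=O)[C@H:5]1C`. Reading it forward, C9, S2 and O1 make up one reacting end and C5 and C8 the other. Two bonds form, C9-C5 and O1-C8. So C9 gets tied to the carbon with the methyl group, and O1 to the carbon with the methylsulfonyl group. C9-S2 drops to a single bond, and C5-C8 drops to a single bond. S2-O1 is drawn single on both sides of the arrow. Nothing leaves and no hydrogen moves: every atom of both partners is in the product, which is drawn with no formal charges. The product has a five-membered ring, with S2 bonded to O1 and C9, O1 to C8, and C8 to C5, and C5 closing back to C9. On that ring the isopropyl group stands on C9, next to S2; the methylsulfonyl group stands on C8, next to O1; and the methyl group stands on C5, between the two. C9, C8 and C5 are stereocentres as drawn.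

At the saddle point the reacting atoms form a ring of five atoms, and the transition state is endo.

Energies are electronic, at B3LYP-D3(BJ)/def2-SVP; the barrier is counted from the complex of the two partners; each number in a solvent rests on single points at the gas-phase geometries and is set against the gas phase; 0.5 kcal/mol or less counts as about the same. The calculation gives this step a barrier of 16.2 kcal/mol in the gas phase. In acetonitrile the conductor-like model raises the barrier by 0.7 kcal/mol and SMD leaves it unchanged to the tenth of a kcal/mol: the second counts as about the same as in the gas phase. In toluene the conductor-like model raises the barrier by 0.4 kcal/mol and SMD raises it by 0.1 kcal/mol: both count as about the same as in the gas phase. In the conductor-like model the barrier comes out about the same in acetonitrile and in toluene: 0.3 kcal/mol apart. The charges are IAO charges. The labelled atoms are O1 and S2 of the sulfur-oxygen unit, C9 bearing the isopropyl group, and C8 and C5 of the carbon-carbon double bond; at them C9-C5 and O1-C8 form, C9-S2 and C5-C8 each drop to a single bond, and S2-O1 stays drawn as a single bond. At the transition state the labelled atoms bear 0.48 e less charge, signs aside, than at the reactant end of the path. Of every 100 steps computed alike whose labelled atoms bear over 0.10 e less charge, signs aside, at the transition state, acetonitrile in the conductor-like model lowers the barrier in 31, leaves it about the same in 36 and raises it in 33: this step is one of the 33 with the higher barrier; in SMD acetonitrile leaves this step's barrier about the same. A basis as small as def2-SVP describes oxidised sulfur poorly. On the same geometries the more reliable ωB97M-V/def2-TZVP gives this step a gas-phase barrier of 25.4 kcal/mol.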